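What has to be known at the outset is the ring of atoms in which the bonds change, and the drawn reaction names its members: `[CH2:7]=[S+:9][O-:3].C[C:5](C)=[CH:4]C=O>>C[C:5]1(C)[O:3][S:9][CH2:7][C@H:4]1C=O`. As drawn, from left to right, this step is a 1,3-dipolar cycloaddition of a sulfine (a thiocarbonyl oxide) to an alkene. S9 stands between C7 and O3 in the sulfine, and C4 and C5 are the alkene carbons, with the formyl group on C4 and two methyl groups on C5. At the saddle point these five reacting atoms form a ring of five atoms. The new bonds are C7-C4 and O3-C5. C4-C5 drops to a single bond, and C7-S9 drops to a single bond.

Where does the geometry come from? The saddle point and the minima on both sides were optimised at B3LYP-D3(BJ)/def2-SVP in the gas phase, and every other level taken up here is a single point on those geometries. The transition state is endo, with the formyl group as the reference group, and s-trans. Two questions stay open. How high is the barrier at the geometry's own level, and what do the other levels give for this same saddle point?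

Energies are given in electronic energy at B3LYP-D3(BJ)/def2-SVP in the gas phase, unless something else is named, and a barrier is counted from the separated molecules. For this step the calculation has a 7.4 kcal/mol barrier in electronic energy above the separated molecules at B3LYP-D3(BJ)/def2-SVP in the gas phase. The reaction as drawn comes with a -42.2 kcal/mol reaction energy in electronic energy between the separate, relaxed molecules of the two sides at B3LYP-D3(BJ)/def2-SVP in the gas phase.

What remains once the dispersion term is taken out of the energy? That level gives a 16.3 kcal/mol barrier in electronic energy above the separated molecules at B3LYP/def2-SVP//B3LYP-D3(BJ)/def2-SVP in the gas phase. Its figure for the reaction is a -34.2 kcal/mol reaction energy in electronic energy between the separate, relaxed molecules of the two sides at B3LYP/def2-SVP//B3LYP-D3(BJ)/def2-SVP in the gas phase. At B3LYP-D3(BJ)/def2-SVP, in electronic energy, the D3(BJ) dispersion term lowers the barrier, counted from the separated molecules, by 8.8 kcal/mol.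

What does the basis set do, if it alone is changed? The calculation now has a 14.1 kcal/mol barrier in electronic energy above the separated molecules at B3LYP-D3(BJ)/def2-TZVP//B3LYP-D3(BJ)/def2-SVP in the gas phase. Beside it stands a -25.1 kcal/mol reaction energy in electronic energy between the separate, relaxed molecules of the two sides at B3LYP-D3(BJ)/def2-TZVP//B3LYP-D3(BJ)/def2-SVP in the gas phase. Set against B3LYP-D3(BJ)/def2-SVP, B3LYP-D3(BJ)/def2-TZVP//B3LYP-D3(BJ)/def2-SVP raises the barrier, counted from the separated molecules, by 6.7 kcal/mol, both in electronic energy in the gas phase.

A sceptic asks next about other functionals, each with its own basis set. The first of these yields a 9.4 kcal/mol barrier in electronic energy above the separated molecules at M06-2X/6-311+G(d,p)//B3LYP-D3(BJ)/def2-SVP in the gas phase, and for the reaction a -48.4 kcal/mol reaction energy in electronic energy between the separate, relaxed molecules of the two sides at M06-2X/6-311+G(d,p)//B3LYP-D3(BJ)/def2-SVP in the gas phase. Set against B3LYP-D3(BJ)/def2-SVP, M06-2X/6-311+G(d,p)//B3LYP-D3(BJ)/def2-SVP raises the barrier, counted from the separated molecules, by 2.0 kcal/mol, both in electronic energy in the gas phase.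

And the next one? Its answer is a 19.3 kcal/mol barrier in electronic energy above the separated molecules at ωB97X-D/def2-TZVP//B3LYP-D3(BJ)/def2-SVP in the gas phase, and for the reaction a -31.3 kcal/mol reaction energy in electronic energy between the separate, relaxed molecules of the two sides at ωB97X-D/def2-TZVP//B3LYP-D3(BJ)/def2-SVP in the gas phase. Set against B3LYP-D3(BJ)/def2-SVP, ωB97X-D/def2-TZVP//B3LYP-D3(BJ)/def2-SVP raises the barrier, counted from the separated molecules, by 11.8 kcal/mol, both in electronic energy in the gas phase.

The last one to be asked yields a 16.4 kcal/mol barrier in electronic energy above the separated molecules at ωB97M-V/def2-TZVP//B3LYP-D3(BJ)/def2-SVP in the gas phase, and for the reaction a -35.5 kcal/mol reaction energy in electronic energy between the separate, relaxed molecules of the two sides at ωB97M-V/def2-TZVP//B3LYP-D3(BJ)/def2-SVP in the gas phase. Set against B3LYP-D3(BJ)/def2-SVP, ωB97M-V/def2-TZVP//B3LYP-D3(BJ)/def2-SVP raises the barrier, counted from the separated molecules, by 8.9 kcal/mol, both in electronic energy in the gas phase.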